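Look at the two molecules as drawn, `[CH2:6]=[CH:9][C:5](=[CH2:4])OC` and `N#C/[CH:7]=[CH:3]/C#N`. In the diene a methoxy group sits on C5, next to the methylene end C4, while C9 and the other end C6 carry only hydrogen. In the partner, C7 and C3 each bear a cyano group, on opposite sides of the double bond. Which bonds must change? C6-C7 forms and C4-C3 forms, and the ring of `COC1=CC[C@H](C#N)[C@@H](C#N)C1` closes.

What would you say about the energies with no computer at hand? The forecaster reasoned that the methoxy group should push up the diene's highest filled level. It reasoned that the two cyano groups should pull down the partner's lowest empty level, so that the gap and with it the climb should be small for a thermal cycloaddition. For the reaction energy the forecaster thought that trading two pi bonds for two sigma bonds should release the amount usual for this type of ring closure.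

Now to the numbers, and you need a convention: the level is ωB97M-V/def2-TZVP//B3LYP-D3(BJ)/def2-SVP in the gas phase and the energies are given in electronic energy, unless something else is named; a barrier is counted from the separated molecules. The saddle point then stands at a barrier of 15.8 kcal/mol in electronic energy above the separated molecules at ωB97M-V/def2-TZVP//B3LYP-D3(BJ)/def2-SVP in the gas phase. On that climb: the blind forecast of 18.0 kcal/mol for the barrier in electronic energy above the separated molecules at ωB97M-V/def2-TZVP//B3LYP-D3(BJ)/def2-SVP in the gas phase was 2.2 kcal/mol too high. For the whole step you get a -49.8 kcal/mol reaction energy in electronic energy between the separate, relaxed molecules of the two sides at ωB97M-V/def2-TZVP//B3LYP-D3(BJ)/def2-SVP in the gas phase. The blind forecast of -40.0 kcal/mol for the reaction energy in electronic energy between the separate, relaxed molecules of the two sides at ωB97M-V/def2-TZVP//B3LYP-D3(BJ)/def2-SVP in the gas phase was 9.8 kcal/mol too high.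

What else can "the barrier" mean? Change the kind of energy step by step. With the vibrations' ground level included, the calculation has a barrier of 17.6 kcal/mol in electronic energy with zero-point energy above the separated molecules at ωB97M-V/def2-TZVP//B3LYP-D3(BJ)/def2-SVP in the gas phase. Next comes a barrier of 16.7 kcal/mol in enthalpy above the separated molecules at ωB97M-V/def2-TZVP//B3LYP-D3(BJ)/def2-SVP in the gas phase. The free energy of activation is the gap in free energy between the starting point and the saddle point, the quantity that enters the rate. Here it is a barrier of 30.4 kcal/mol in free energy (harmonic, 1 atm) above the separated molecules at ωB97M-V/def2-TZVP//B3LYP-D3(BJ)/def2-SVP in the gas phase. Treat the soft vibrations differently and you find a barrier of 30.9 kcal/mol in free energy (low modes after Grimme, 1 atm) above the separated molecules at ωB97M-V/def2-TZVP//B3LYP-D3(BJ)/def2-SVP in the gas phase. Change the standard state as well and you read a barrier of 29.0 kcal/mol in free energy (low modes after Grimme, 1 M) above the separated molecules at ωB97M-V/def2-TZVP//B3LYP-D3(BJ)/def2-SVP in the gas phase.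

And from where do you count? The two partners can meet in a complex, and from it the same saddle point has a barrier of 19.4 kcal/mol in electronic energy above the complex of the two partners at ωB97M-V/def2-TZVP//B3LYP-D3(BJ)/def2-SVP in the gas phase.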